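`CC(C)O[C@H]1C[C@:1]2(C)[N:5]=[N:8][C@H:2]1[N:6]=[N:9]2`

When somebody quotes "the barrier" for this step, which number do they actually mean?

Let us begin with the drawing, before any energy. In the labelled reaction below, C1 carries a methyl group and C2 carries a hydrogen. The carbon next to C2 bears the isopropoxy group, and a methylene group links that carbon to C1. Here is the step: `CC(C)O[C@H]1C[C@:1]2(C)[N:5]=[N:8][C@H:2]1[N:6]=[N:9]2>>CC(C)O[C@H]1C[C:1](C)=[N:5][N:8]=[CH:2]1.[N:6]#[N:9]`. C1 and C2 are the bridgeheads of the cage, spanned by two nitrogen bridges, N5 with N8 and N6 with N9. Comparing the two sides, C1-N9 and N6-C2 break, and N6 and N9 leave as dinitrogen. C1-N5 and C2-N8 rise to double bonds, while N8-N5 drops to a single bond. The drawn product keeps a six-membered ring carrying the methyl and isopropoxy groups.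

As drawn, from left to right, this step is a retro-Diels-Alder loss of dinitrogen from the bicyclic adduct of an azine and an alkene.

What would one expect from these structures alone? The forecaster reasoned that two weak carbon-nitrogen single bonds would be traded for the triple bond of dinitrogen and a conjugated azine, and it expected the step to run strongly downhill. It also reasoned that the barrier should be low, with weak bonds needing only a short stretch.

Now we need a convention for the numbers. Energies are given in electronic energy at ωB97M-V/def2-TZVP//B3LYP-D3(BJ)/def2-SVP in the gas phase, unless something else is named, and a barrier is counted from the reactant at its lowest located minimum. Starting from that reactant minimum, the step faces a barrier in electronic energy above the reactant at its lowest located minimum at ωB97M-V/def2-TZVP//B3LYP-D3(BJ)/def2-SVP in the gas phase that comes to 14.0 kcal/mol. On the height of this climb, the blind forecast of 17.0 kcal/mol for the barrier in electronic energy above the reactant at its lowest located minimum at ωB97M-V/def2-TZVP//B3LYP-D3(BJ)/def2-SVP in the gas phase was 3.0 kcal/mol too high.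

The other quantity to settle is the energy of the whole step, with the products apart from each other. The calculation arrives at a reaction energy of -35.5 kcal/mol in electronic energy between the separate, relaxed molecules of the two sides at ωB97M-V/def2-TZVP//B3LYP-D3(BJ)/def2-SVP in the gas phase. The blind forecast of -50.0 kcal/mol for the reaction energy in electronic energy between the separate, relaxed molecules of the two sides at ωB97M-V/def2-TZVP//B3LYP-D3(BJ)/def2-SVP in the gas phase was 14.5 kcal/mol too low.

Now back to your question, and first to the starting point. The path from the saddle point ends on its reactant side in a minimum, and that minimum is a starting point of its own. Counting from it, the step has a barrier in electronic energy above the minimum at the reactant end of the path at ωB97M-V/def2-TZVP//B3LYP-D3(BJ)/def2-SVP in the gas phase that comes to 11.8 kcal/mol.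

Next, keep the structures and change the method. Keeping the structures of the saddle point and of the minima on both sides as B3LYP-D3(BJ)/def2-SVP gave them, the barrier in electronic energy above the reactant at its lowest located minimum in the gas phase is 11.2 kcal/mol at B3LYP-D3(BJ)/def2-SVP, 14.6 kcal/mol at PBE0-D3(BJ)/def2-SVP, 13.8 kcal/mol at PBE0-D3(BJ)/def2-TZVP, 14.1 kcal/mol at ωB97X-D/6-311+G(d,p) and 14.0 kcal/mol at ωB97M-V/def2-TZVP.

Each of these can also be set against the method that produced the geometries. Going from B3LYP-D3(BJ)/def2-SVP to PBE0-D3(BJ)/def2-SVP//B3LYP-D3(BJ)/def2-SVP, in electronic energy in the gas phase, raises the barrier, counted from the reactant at its lowest located minimum, by 3.4 kcal/mol. Going from B3LYP-D3(BJ)/def2-SVP to PBE0-D3(BJ)/def2-TZVP//B3LYP-D3(BJ)/def2-SVP, in electronic energy in the gas phase, raises the barrier, counted from the reactant at its lowest located minimum, by 2.6 kcal/mol. Going from B3LYP-D3(BJ)/def2-SVP to ωB97X-D/6-311+G(d,p)//B3LYP-D3(BJ)/def2-SVP, in electronic energy in the gas phase, raises the barrier, counted from the reactant at its lowest located minimum, by 2.9 kcal/mol.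

Last comes the surrounding medium, with two continuum models for each of two solvents. Going from the gas phase to a conductor-like polarizable continuum model of acetonitrile at B3LYP-D3(BJ)/def2-SVP, in electronic energy, moves the barrier, counted from the reactant at its lowest located minimum, by 0.4 kcal/mol, which counts as about the same. Going from the gas phase to the SMD (solvation model based on density) continuum model of acetonitrile at B3LYP-D3(BJ)/def2-SVP, in electronic energy, moves the barrier, counted from the reactant at its lowest located minimum, by 0.1 kcal/mol, which counts as about the same. Going from the gas phase to a conductor-like polarizable continuum model of toluene at B3LYP-D3(BJ)/def2-SVP, in electronic energy, moves the barrier, counted from the reactant at its lowest located minimum, by 0.2 kcal/mol, which counts as about the same. Going from the gas phase to the SMD (solvation model based on density) continuum model of toluene at B3LYP-D3(BJ)/def2-SVP, in electronic energy, moves the barrier, counted from the reactant at its lowest located minimum, by 0.1 kcal/mol, which counts as about the same.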